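The step `[H]/[N:9]=[C:7](\N)[CH2:2][CH:4](C)[NH:3]C>>N[C:7]([NH2:9])=[CH2:2].C/[N:3]=[CH:4]/C` starts from a chain in which C7 carries an amino group and a double bond to N9, and N9 carries one hydrogen. C7 is joined through the methylene carbon C2 to C4. C4 carries a methyl group and the nitrogen N3, which bears a methyl group and the hydrogen H3.

Which bonds must change? Reading across the arrow, H3 passes from N3 to N9: N3-H3 breaks and N9-H3 forms. C4-C2 breaks as well, and the chain comes apart into two molecules. C4-N3 rises to a double bond, C7-C2 rises to a double bond, and C7-N9 drops to a single bond. At the saddle point, the reacting atoms H3, N9, C7, C2, C4 and N3 form a ring of six atoms.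

Where was this saddle point located? It and the minima on both sides were optimised at B3LYP-D3(BJ)/def2-SVP in the gas phase, and each other level here is a single point on those geometries. That leaves three questions. How high is the barrier at the geometry's own level, what do the two other levels give on these structures, and how far does each stand from the first?

Barriers are counted from the minimum at the reactant end of the path; unless something else is named they are given in electronic energy, in the gas phase, at B3LYP-D3(BJ)/def2-SVP. For the saddle point as optimised, the calculation finds a barrier in electronic energy above the minimum at the reactant end of the path at B3LYP-D3(BJ)/def2-SVP in the gas phase that comes to 35.8 kcal/mol. The first single point brings a barrier in electronic energy above the minimum at the reactant end of the path at M06-2X/def2-TZVP//B3LYP-D3(BJ)/def2-SVP in the gas phase that comes to 40.2 kcal/mol. The second single point brings a barrier in electronic energy above the minimum at the reactant end of the path at ωB97M-V/def2-TZVP//B3LYP-D3(BJ)/def2-SVP in the gas phase that comes to 41.8 kcal/mol.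

What separates the two ends of the path? The optimised structures carry a 17.2 kcal/mol reaction energy in electronic energy between the minima at the two ends of the path at B3LYP-D3(BJ)/def2-SVP in the gas phase. The first single point brings a 17.7 kcal/mol reaction energy in electronic energy between the minima at the two ends of the path at M06-2X/def2-TZVP//B3LYP-D3(BJ)/def2-SVP in the gas phase, and the second brings an 18.1 kcal/mol reaction energy in electronic energy between the minima at the two ends of the path at ωB97M-V/def2-TZVP//B3LYP-D3(BJ)/def2-SVP in the gas phase.

How far, then, does each single point stand from the geometry's own level for the barrier? In electronic energy in the gas phase, the change from B3LYP-D3(BJ)/def2-SVP to M06-2X/def2-TZVP//B3LYP-D3(BJ)/def2-SVP raises the barrier, counted from the minimum at the reactant end of the path, by 4.4 kcal/mol. For the second single point, in electronic energy in the gas phase, the change from B3LYP-D3(BJ)/def2-SVP to ωB97M-V/def2-TZVP//B3LYP-D3(BJ)/def2-SVP raises the barrier, counted from the minimum at the reactant end of the path, by 6.1 kcal/mol.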